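In `c1ccc([N-:6][N+:3]#[CH:5])cc1.c1coc([C:7]#[N:1])n1>>c1ccc(-[n:6]2[n:3][cH:5][n:1][c:7]2-c2ncco2)cc1` no bond has to be broken outright, and two have to be made, C5-N1 and N6-C7. The step drawn here, read from left to right, is a 1,3-dipolar cycloaddition of a nitrile imine to a cyano group. The nitrile imine `[CH:5]#[N+:3][N-:6]c1ccccc1` has a chain of three reacting atoms, C5, N3 and N6. C5 carries one hydrogen and is joined to N3 by a triple bond as drawn. N3 bears the formal positive charge and N6 the formal negative charge, and N6 carries a phenyl group as its one substituent. The second reactant `[N:1]#[C:7]c1ncco1` is an oxazole with a cyano group, and its five-membered ring holds one oxygen, one nitrogen and three carbons. C7 is the cyano carbon and N1 the cyano nitrogen. C7 stands on the ring carbon that lies between the oxygen and the nitrogen of the oxazole, and N1 carries no substituent. In the product `c1ccc(-[n:6]2[n:3][cH:5][n:1][c:7]2-c2ncco2)cc1` the five atoms form a triazole ring, read round as N6, N3, C5, N1 and C7, with three nitrogens and two carbons. C5-N3 and N1-C7, drawn as triple bonds in the reactants, are ring bonds in the product. N6 and C7 are neighbours in this ring, and the phenyl group and the oxazole stand on these adjacent atoms. N3 and N1 flank C5, the one ring carbon with a hydrogen. The product carries no formal charge. Barriers are heights above the separated molecules; every structure stays as optimised in the gas phase; a solvent model changes the energy alone; one level serves throughout, B3LYP-D3(BJ)/def2-SVP, and the energies are electronic. For this step the calculation gives a barrier of 3.8 kcal/mol in the gas phase and of 5.1 kcal/mol in a conductor-like polarizable continuum model of toluene; that makes a shift of +1.3 kcal/mol. In the class as counted, 48 steps, the barrier shifts by a median of +2.1 kcal/mol, in eight of ten steps by +1.2 kcal/mol to +2.6 kcal/mol; this step is one of the counted; it lies within that span. For a further step that belongs to this class, to get the barrier in the conductor-like model of toluene, add 2.1 kcal/mol to the one in the gas phase; the margin that goes with the estimate is 0.9 kcal/mol, the farthest that the span runs from its median; the margin takes up the spread of the shift: how near a continuum model comes to a real solvent is another matter. Taking this step as the case, 3.8 kcal/mol plus 2.1 kcal/mol is 5.9 kcal/mol; the barrier computed in the conductor-like model of toluene is 5.1 kcal/mol, a distance of 0.8 kcal/mol, inside the margin; with nothing added the gap would be 1.3 kcal/mol.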